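`C[S@@:9](=[O:7])[C:5]1(c2cccnc2)CC[CH2:8]1`

The reactant holds a ring of four carbon atoms and a pyridine ring. One carbon of that carbon ring, C5, carries no hydrogen: it bears the pyridine ring and the sulfur S9. S9 in turn carries a methyl group and the oxygen O7. Next to C5 in the ring stands C8, a methylene carbon, and H8 is one of its two hydrogens. The remaining two ring atoms are methylene carbons as well.

The step as drawn is `C[S@@:9](=[O:7])[C:5]1(c2cccnc2)CC[CH2:8]1>>C[S:9][OH:7].c1cncc([C:5]2=[CH:8]CC2)c1`. As drawn, from left to right, this step is a sulfoxide syn elimination.

Reading the two sides against each other, H8 leaves C8 and stands on O7 on the right, and S9 has parted from C5. H8-O7 forms, H8-C8 breaks and C5-S9 breaks. C8-C5 rises to a double bond in the ring, and S9-O7 drops to a single bond. The pyridine ring stays on C5, and the methyl group stays on S9. The oxygen O7 stays on S9 too, so the small molecule on the right holds S9, O7 and H8 with the methyl group.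

Two conventions come in here. Unless the sentence names something else, read every energy as electronic energy at B3LYP-D3(BJ)/def2-SVP in the gas phase and every barrier as measured from the minimum at the reactant end of the path. By bond order is meant the Wiberg bond order in the IAO basis, by charge the IAO charge.

Look at H8, bonded to C8 with O7 as its partner on the right, and at S9 on C5. 3% of the way along the stretch of the path in which the bonds change, the electronic energy at B3LYP-D3(BJ)/def2-SVP in the gas phase lies 4.4 kcal/mol above the minimum at the reactant end of the path; H8-O7 measures 2.15 Å (bond order 0.03), H8-C8 measures 1.10 Å (0.92), C5-S9 measures 2.03 Å (0.70).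

The drawing leaves open where on the way the path has its saddle point. Where does the transition state lie? The transition state lies at 65% of the stretch of the path in which the bonds change. Along the path the bonds change in one stage.

How high does that saddle point stand? The calculation finds a 22.1 kcal/mol barrier at B3LYP-D3(BJ)/def2-SVP in the gas phase, in electronic energy, above the minimum at the reactant end of the path. Beside it stands a 37.0 kcal/mol barrier at ωB97M-V/def2-TZVP//B3LYP-D3(BJ)/def2-SVP in the gas phase, in electronic energy, above the minimum at the reactant end of the path.

At that place the atoms to look at are again H8, C8 and O7, and S9 with C5. 65% of the way along the stretch of the path in which the bonds change, the electronic energy at B3LYP-D3(BJ)/def2-SVP in the gas phase lies 22.1 kcal/mol above the minimum at the reactant end of the path; H8-O7 measures 1.30 Å (bond order 0.39), H8-C8 measures 1.30 Å (0.50), C5-S9 measures 2.59 Å (0.29).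

How far have the three bonds come there as a group? At the transition state the three forming and breaking bonds stand, on average, at 53% of their change in bond order; under 40% counts as early and over 60% as late, so it is central; the per cent of the stretch measures something else, the place on the way.

How do H8-O7, H8-C8 and C5-S9 stand at the close of the stretch? 98% of the way along the stretch of the path in which the bonds change, the electronic energy at B3LYP-D3(BJ)/def2-SVP in the gas phase lies 8.9 kcal/mol above the minimum at the reactant end of the path; H8-O7 measures 0.99 Å (bond order 0.78), H8-C8 measures 1.86 Å (0.08), C5-S9 measures 2.85 Å (0.06). At 98% of that stretch the path is not yet at its end: the energy there lies 5.1 kcal/mol above the minimum at the product end of the path. The whole step comes out with a 3.8 kcal/mol reaction energy at B3LYP-D3(BJ)/def2-SVP in the gas phase, in electronic energy, between the minima at the two ends of the path. A basis as small as def2-SVP describes oxidised sulfur poorly. This step's reaction energy is better taken from ωB97M-V/def2-TZVP, which on the same geometries gives +13.6 kcal/mol.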